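The first molecule, `O=C1CC[N+:9](=[CH2:8])[N-:2]1`, is a five-membered ring that holds a carbonyl group and two adjacent nitrogens with opposite formal charges. Its positive nitrogen N9 carries a methylene end, C8, through a double bond, and its negative nitrogen N2 is bonded to the ring's carbonyl carbon. This molecule is the dipole. The second molecule, `CCC(=O)/[CH:5]=[CH:3]\C`, has a carbon-carbon double bond between C5, which bears the propanoyl group, and C3, which bears a methyl group. Two bonds must form, one at each end of the dipole, and the ends of the double bond can be paired with them in two ways.

Joining C8 to C5 and N2 to C3 gives `O=C1CC[N+:9](=[CH2:8])[N-:2]1.CCC(=O)/[CH:5]=[CH:3]\C>>CCC(=O)[C@H:5]1[CH2:8][N:9]2CCC(=O)[N:2]2[C@H:3]1C`. In this pairing C8-C5 and N2-C3 form, while C8-N9 and C5-C3 each drop to a single bond. Joining C8 to C3 and N2 to C5 gives `O=C1CC[N+:9](=[CH2:8])[N-:2]1.CCC(=O)/[CH:5]=[CH:3]\C>>CCC(=O)[C@H:5]1[N:2]2C(=O)CC[N:9]2[CH2:8][C@H:3]1C`. In this pairing C8-C3 and N2-C5 form, while C8-N9 and C3-C5 each drop to a single bond. The paths are named by the partner of C5, the propanoyl-bearing carbon: at carbon when C5 bonds to C8, at nitrogen when C5 bonds to N2. Each pairing comes in an endo and an exo form: in the endo form the propanoyl group points to the side of the dipole's middle atom, in the exo form away from it. The products are `CCC(=O)[C@H]1CN2CCC(=O)N2[C@H]1C` and `CCC(=O)[C@@H]1CN2CCC(=O)N2[C@@H]1C` for the endo and exo paths at carbon, then `CCC(=O)[C@@H]1[C@H](C)CN2CCC(=O)N12` and `CCC(=O)[C@H]1[C@@H](C)CN2CCC(=O)N12` for the exo and endo paths at nitrogen. Within each pairing the endo and exo products are drawn as mirror images, but the hand shown is arbitrary, since each path gives both enantiomers.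

The forecaster reasoned that N2 would be the nucleophilic end of the dipole and C8 its electrophilic end. It reasoned that the carbonyl group would make C3 the acceptor carbon and leave C5 the larger share of electron density. The forecaster expected that matching ends would pair N2 with C3 and C8 with C5. It argued that the other pairing would mismatch both contacts and that its two barriers would lie clearly above the first two. For the paths at carbon the forecaster expected that an electrostatic contact between the propanoyl oxygen and the positive nitrogen would favour the endo approach. The forecaster expected that the endo path at carbon would have the lowest barrier and that the exo path at carbon would lie a little above it. For the paths at nitrogen the forecaster judged that the endo arrangement would push the propanoyl group toward the ring with less to gain. It expected that the exo path at nitrogen would therefore lie below the endo path at nitrogen.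

Unless the sentence names something else, read every energy as electronic energy at ωB97M-V/def2-TZVP on geometries from B3LYP-D3(BJ)/def2-SVP in the gas phase and every barrier as measured from the separated molecules. The blind forecast that the barriers would rise in the order the endo propanoyl-bearing carbon at carbon path, the exo propanoyl-bearing carbon at carbon path, the exo propanoyl-bearing carbon at nitrogen path and the endo propanoyl-bearing carbon at nitrogen path does not hold: in rising order of the barrier in electronic energy above the separated molecules at ωB97M-V/def2-TZVP//B3LYP-D3(BJ)/def2-SVP in the gas phase: the exo propanoyl-bearing carbon at carbon path, 4.4 kcal/mol, and the endo propanoyl-bearing carbon at nitrogen path, 4.5 kcal/mol, about the same; the endo propanoyl-bearing carbon at carbon path, 5.8 kcal/mol, and the exo propanoyl-bearing carbon at nitrogen path, 6.2 kcal/mol, about the same.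

In the calculation, the barrier in electronic energy above the separated molecules at ωB97M-V/def2-TZVP//B3LYP-D3(BJ)/def2-SVP in the gas phase of the endo propanoyl-bearing carbon at nitrogen path and that of the exo propanoyl-bearing carbon at carbon path lie 0.1 kcal/mol apart, which counts as about the same. The exo propanoyl-bearing carbon at carbon path and the endo propanoyl-bearing carbon at nitrogen path lie too close to name a winner. Relative to the exo path at carbon, the barrier in electronic energy above the separated molecules at ωB97M-V/def2-TZVP//B3LYP-D3(BJ)/def2-SVP in the gas phase of the endo propanoyl-bearing carbon at carbon path lies 1.4 kcal/mol above that of the exo propanoyl-bearing carbon at carbon path. On the same footing, the barrier in electronic energy above the separated molecules at ωB97M-V/def2-TZVP//B3LYP-D3(BJ)/def2-SVP in the gas phase of the exo propanoyl-bearing carbon at nitrogen path lies 1.8 kcal/mol above that of the exo propanoyl-bearing carbon at carbon path. The series covers a range of 1.8 kcal/mol between the lowest and the highest value of the barrier in electronic energy above the separated molecules at ωB97M-V/def2-TZVP//B3LYP-D3(BJ)/def2-SVP in the gas phase in the series. For the overall reaction, in rising order of the reaction energy in electronic energy between the separate, relaxed molecules of the two sides at ωB97M-V/def2-TZVP//B3LYP-D3(BJ)/def2-SVP in the gas phase: the endo propanoyl-bearing carbon at nitrogen path, -45.6 kcal/mol, and the exo propanoyl-bearing carbon at nitrogen path, -45.6 kcal/mol, and the endo propanoyl-bearing carbon at carbon path, -44.7 kcal/mol, and the exo propanoyl-bearing carbon at carbon path, -44.7 kcal/mol, about the same.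

The transition states come next. By bond order is meant the Wiberg bond order in the IAO basis, at B3LYP-D3(BJ)/def2-SVP. The transition state is early in all four paths. C8-C5 has made 33% of its change in bond order at the transition state of the exo propanoyl-bearing carbon at carbon path, and N2-C3 has made 37% of its change in bond order. N2-C3 and C8-C5 are about equally far along at the transition state of the exo propanoyl-bearing carbon at carbon path. The endo form of this pairing carries the same two bonds: C8-C5 has made 37% of its change in bond order at the transition state of the endo propanoyl-bearing carbon at carbon path, and N2-C3 has made 41% of its change in bond order. N2-C3 and C8-C5 are about equally far along at the transition state of the endo propanoyl-bearing carbon at carbon path. The pairing at nitrogen brings in the other two bonds. C8-C3 has made 47% of its change in bond order at the transition state of the exo propanoyl-bearing carbon at nitrogen path, and N2-C5 has made 24% of its change in bond order. At the transition state of the exo propanoyl-bearing carbon at nitrogen path, N2-C5 is less advanced than C8-C3. C8-C3 has made 51% of its change in bond order at the transition state of the endo propanoyl-bearing carbon at nitrogen path, and N2-C5 has made 21% of its change in bond order. At the transition state of the endo propanoyl-bearing carbon at nitrogen path, C8-C3 is further along than N2-C5. All four transition states can be set side by side through the balance between their two forming bonds: in rising order of the synchronicity at the transition state: the endo propanoyl-bearing carbon at nitrogen path, 0.58; the exo propanoyl-bearing carbon at nitrogen path, 0.67; the exo propanoyl-bearing carbon at carbon path, 0.94, and the endo propanoyl-bearing carbon at carbon path, 0.95, about the same.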